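For the reaction `C[C:6]#[N+:8][S-:7].CC[C:2](C1CC1)=[O:3]>>CC[C@@:2]1(C2CC2)[S:7][N:8]=[C:6](C)[O:3]1`, which bonds change, between which atoms, and how far is the barrier of this step corrected?

The bonds to be made are C6-O3 and S7-C2, and the bonds to be reduced in order are C6-N8 and O3-C2. The step drawn here, read from left to right, is a 1,3-dipolar cycloaddition of a nitrile sulfide to a carbonyl group.

One molecule, `C[C:6]#[N+:8][S-:7]`, is the nitrile sulfide. C6 carries a methyl group and is triply bonded to N8, and N8 is singly bonded to S7. N8 bears a formal positive charge and S7 a formal negative charge.

The other molecule, `CC[C:2](C1CC1)=[O:3]`, is a ketone. Its carbonyl carbon C2 is double-bonded to O3 and carries an ethyl group and a cyclopropyl group. The cyclopropyl group is a three-membered ring of carbon atoms, joined to C2 through one ring carbon, and none of its bonds stands among those that change.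

The two ends of the nitrile sulfide add across the carbonyl group: the sulfur end, S7, attaches to the carbonyl carbon C2, and the carbon end, C6, attaches to the carbonyl oxygen O3. In the same step C6-N8 drops to a double bond and O3-C2 drops to a single bond.

The product, `CC[C@:2]1(C2CC2)[O:3][C:6](C)=[N:8][S:7]1`, holds a new five-membered ring of C2, S7, N8, C6 and O3. C2 now bears O3, S7, the ethyl group and the cyclopropyl group, and it is drawn as a stereocentre of one configuration. C6 now bears the methyl group, O3 and a double bond to N8, and the formal charges are gone.

Counted from the separated molecules; in this class two molecules meet at the saddle point; all at B3LYP-D3(BJ)/def2-SVP, geometries and harmonic frequencies too, as ideal gases at 298.15 K and 1 atm each. The Gibbs free energy of activation is the electronic barrier plus the changes in zero-point energy and thermal enthalpy, plus the entropy term, which is minus the temperature times the change in entropy. The barrier goes from 5.2 kcal/mol in electronic energy to 17.9 kcal/mol in free energy: by +12.7 kcal/mol. The entropy term alone comes to +12.1 kcal/mol: at the saddle point two molecules move as one unit, and free motion has turned into vibration. In the 42 reactions counted for this class the median correction is +13.8 kcal/mol, four in five from +12.3 kcal/mol to +15.1 kcal/mol; here it lies inside that range. Among these reactions a correction of +13.8 kcal/mol brought the electronic barrier to the one in free energy, within a margin of 1.5 kcal/mol, in at least four cases in five. This reaction's own sum, 19.0 kcal/mol, misses the computed 17.9 kcal/mol by 1.1 kcal/mol: inside the margin.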